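The forecaster could see the structures, the bonds that change, the level and the medium, and it saw no number of the calculation. The step as drawn: `CC/[N+:6]([O-:1])=[CH:5]/c1ccccc1.FC(F)(F)[C:7]#[CH:4]>>CC[N:6]1[O:1][CH:4]=[C:7](C(F)(F)F)[C@H:5]1c1ccccc1`. The step drawn here, read from left to right, is a 1,3-dipolar cycloaddition of a nitrone to an alkyne. For the bookkeeping, partner A is `CC/[N+:6]([O-:1])=[CH:5]/c1ccccc1`, which bears O1, C5 and N6, and partner B is `[CH:4]#[C:7]C(F)(F)F`, which bears C4 and C7.

Reading the drawing: N6 carries the ethyl group and O1, and C5 carries the phenyl ring. C7 carries the trifluoromethyl group, and C4 is the terminal alkyne carbon with its hydrogen. Two bonds form, C5-C7 and O1-C4. The product holds a ring of five atoms: O1, C4, C7, C5 and N6. C5-N6 drops to a single bond, and C4-C7 drops from a triple to a double bond.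

Now the forecaster's line of thought, kept short for later reference. The forecaster reasoned that the trifluoromethyl group would make the alkyne electron-poor. It reasoned that the lowest unoccupied orbital of the alkyne should have its largest coefficient on C4. It also expected the highest occupied orbital of the nitrone to be largest on O1. The forecaster concluded that this pairing should make O1-C4 the more advanced bond. It expected poorer orbital matching to keep C5 and C7 farther apart, and it thought the phenyl ring and the trifluoromethyl group would do the same. The oxygen-carbon distance should therefore be the shorter of the two at the transition state, the forecaster's picture went.

For the barrier, the forecaster argued that the trifluoromethyl group should lower the electronic barrier relative to a plain alkyne. It reasoned that phenyl conjugation in the nitrone and the loss of translational entropy would push the free energy back up. The forecaster concluded that both forming bonds would still be distant from their final values and that the ring would be only beginning to form, so the transition state should be early.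

Turning to the calculation: here the level is M06-2X/def2-TZVP//B3LYP-D3(BJ)/def2-SVP in the gas phase, energies are told in free energy (harmonic, 1 M) and a barrier is measured from the separated molecules, save where something else is named. The path runs in one stage, and the saddle point carries a single imaginary frequency of 389i cm-1.

Next, the cost of reaching that point, split by partner: the 14.0 kcal/mol of electronic energy to distort partner A, the 12.2 kcal/mol of electronic energy to distort partner B and the electronic interaction energy of -20.7 kcal/mol between them add up to the barrier of 5.5 kcal/mol in electronic energy above the separated molecules at B3LYP-D3(BJ)/def2-SVP in the gas phase. The electronic distortion energy of partner B at B3LYP-D3(BJ)/def2-SVP in the gas phase, 12.2 kcal/mol, is smaller than that of partner A, 14.0 kcal/mol. The climb in free energy comes out as a barrier of 23.6 kcal/mol in free energy (harmonic, 1 M) above the separated molecules at M06-2X/def2-TZVP//B3LYP-D3(BJ)/def2-SVP in the gas phase. The blind forecast of 25.0 kcal/mol for the barrier in free energy (harmonic, 1 M) above the separated molecules at M06-2X/def2-TZVP//B3LYP-D3(BJ)/def2-SVP in the gas phase proved 1.4 kcal/mol too high, which counts as a hit. For the whole step there is a reaction energy that comes to -35.7 kcal/mol in free energy (harmonic, 1 M) between the separate, relaxed molecules of the two sides at M06-2X/def2-TZVP//B3LYP-D3(BJ)/def2-SVP in the gas phase.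

Now the geometry of the new ring. The optimised structure has C5-C7 at 2.27 Å at the transition state. The forecast of 2.32 Å for C5-C7 proved 0.05 Å too long, which counts as a hit. The path then ends with C5-C7 at 1.51 Å at the product end of the path. On the oxygen side, the saddle point shows O1-C4 at 1.97 Å at the transition state. The forecast of 2.10 Å for O1-C4 proved 0.13 Å too long, which counts as a hit. The product side of the path has O1-C4 at 1.34 Å at the product end of the path.

For electron counts and bond progress, charges are IAO charges and bond orders are Wiberg bond orders in the IAO basis, at B3LYP-D3(BJ)/def2-SVP. The two new contacts show a bond order of 0.29 for C5-C7 at the transition state and a bond order of 0.40 for O1-C4. Among the bonds already present, the saddle point has a bond order of 1.37 for C5-N6, a bond order of 2.43 for C7-C4 and a bond order of 1.19 for N6-O1. Between the partners, partner A has given up 0.12 e of charge at the transition state, and partner B has taken up 0.12 e of charge at the transition state. C5-C7 stands at 29% of its change in bond order at the transition state, and O1-C4 stands at 34% of its change in bond order. The two forming bonds have made 32% of their change in bond order on average. The blind forecast that the transition state would be early holds: this is an early transition state.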